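The bonds to be made and broken in `C=[C:9]1[O:3][C:4](=O)[C@@:1]1(C)COC(C)=O>>C=[C:9]=[O:3].CC(=O)OC[C:1](C)=[C:4]=O` all lie among C1, C4, O3 and C9. As drawn, from left to right, this step is a [2+2] cycloreversion of a 4-alkylidene beta-lactone to two ketenes. The reactant is built on a four-membered ring. Round that ring the atoms run C1, C4, O3, C9 and back to C1. The ring oxygen O3 links C4 and C9, and C4 is the carbonyl carbon of the lactone, with an exocyclic oxygen of its own. C9 carries an exocyclic methylene group, joined to it by a carbon-carbon double bond outside the ring. C1 is the one saturated ring atom: a quaternary stereocentre, bonded to C4 and C9 within the ring and bearing a methyl group and an acetoxymethyl group. The ester of that side chain lies outside the bond changes and stands unaltered on both sides of the equation. Neither the reactant nor either product carries a formal charge as drawn.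

Two bonds break: C1-C9, between the quaternary carbon and the methylene-bearing ring carbon, and C4-O3, the acyl carbon-oxygen bond of the lactone. These two bonds share no atom. C1-C4 rises to a double bond, and O3-C9 rises to a double bond. The ring is gone, and two molecules stand in its place. One is the parent ketene `C=[C:9]=[O:3]`, in which C9 bears the methylene group and a double bond to O3. The other is the disubstituted ketene `CC(=O)OC[C:1](C)=[C:4]=O`, in which C1 bears the methyl and acetoxymethyl groups and a double bond to C4, and C4 keeps its oxygen. The stereocentre of the reactant is absent from this product. The geometries come from B3LYP-D3(BJ)/def2-SVP; the barriers, electronic energies in the gas phase, count from the reactant at its lowest located minimum. -1.4 kcal/mol: by so much this step's barrier moves from B3LYP/def2-SVP, 47.0 kcal/mol, to B3LYP-D3(BJ)/def2-SVP, 45.6 kcal/mol. Its class, 42 steps computed alike, has a median of -1.3 kcal/mol for that change, with eight of ten from -1.9 kcal/mol to -1.0 kcal/mol: this step lies inside that span. The barrier at B3LYP/def2-SVP with the class's median added came within 0.6 kcal/mol of the barrier at B3LYP-D3(BJ)/def2-SVP in eight of ten or more of these steps: allow for as much on a next step of the class. This step's own sum, 45.7 kcal/mol, misses its barrier at B3LYP-D3(BJ)/def2-SVP by 0.1 kcal/mol: within the allowance; without the median added the miss is 1.4 kcal/mol; this step is one of the 42 steps counted.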